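When people quote "the barrier" of a step, which number do they actually mean?

Let's take one saddle point and work through it, beginning with the step as drawn: `COC(=O)[C:1]1=[CH:6][C@H:3]2[C:10](=O)[O:2][C@@H:4]1[C:7](C=O)=[C:8]2C>>COC(=O)[c:1]1[cH:6][cH:3][c:8](C)[c:7](C=O)[cH:4]1.O=[C:10]=[O:2]`. C3 carries a hydrogen and is joined to C6, to C8, which bears the methyl group, and to C10, the carbonyl carbon of a two-atom bridge. C4 also carries a hydrogen and is joined to O2, the other bridge atom, to C1, which bears the methyl ester group, and to C7, which bears the formyl group. So the ester and formyl groups both stand next to C4, and the methyl group stands next to C3. Reading from left to right, C3-C10 breaks and C4-O2 breaks, and the bridge leaves as carbon dioxide. What remains is a benzene ring carrying the same three groups.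

The step drawn here, read from left to right, is a retro-Diels-Alder loss of carbon dioxide from the bicyclic adduct of a 2-pyrone and an alkyne.

What is open, then? How high does the saddle point lie above the reactant? Does that height stay put when the level of theory changes? Does a continuum solvent move it? And what energy separates the two ends of the path?

A barrier is a usable number only once its footing is named. What follows is electronic energy at ωB97M-V/def2-TZVP on geometries from B3LYP-D3(BJ)/def2-SVP in the gas phase wherever nothing else is named, with each barrier counted from the reactant at its lowest located minimum. The calculation assigns this loss of carbon dioxide a 19.7 kcal/mol barrier in electronic energy above the reactant at its lowest located minimum at ωB97M-V/def2-TZVP//B3LYP-D3(BJ)/def2-SVP in the gas phase.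

That is one number for one saddle point. Now hold the structures as they are and swap the level of theory. With the saddle point and the minima on both sides kept as optimised at B3LYP-D3(BJ)/def2-SVP, the barrier in electronic energy above the reactant at its lowest located minimum in the gas phase comes to 15.0 kcal/mol at B3LYP-D3(BJ)/def2-SVP, 20.1 kcal/mol at M06-2X/def2-TZVP, 17.8 kcal/mol at PBE0-D3(BJ)/def2-TZVP, 18.7 kcal/mol at ωB97X-D/6-311+G(d,p) and 19.7 kcal/mol at ωB97M-V/def2-TZVP.

Each of these can be held against the level that produced the geometries. To begin, set against B3LYP-D3(BJ)/def2-SVP, M06-2X/def2-TZVP//B3LYP-D3(BJ)/def2-SVP raises the barrier, counted from the reactant at its lowest located minimum, by 5.1 kcal/mol, both in electronic energy in the gas phase. Next, set against B3LYP-D3(BJ)/def2-SVP, PBE0-D3(BJ)/def2-TZVP//B3LYP-D3(BJ)/def2-SVP raises the barrier, counted from the reactant at its lowest located minimum, by 2.8 kcal/mol, both in electronic energy in the gas phase. Then, set against B3LYP-D3(BJ)/def2-SVP, ωB97X-D/6-311+G(d,p)//B3LYP-D3(BJ)/def2-SVP raises the barrier, counted from the reactant at its lowest located minimum, by 3.7 kcal/mol, both in electronic energy in the gas phase.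

The continuum solvents come last, and here the level stays put while the surroundings change. To begin, going from the gas phase to a conductor-like polarizable continuum model of acetonitrile at B3LYP-D3(BJ)/def2-SVP, in electronic energy, moves the barrier, counted from the reactant at its lowest located minimum, by 0.9 kcal/mol, which counts as about the same. Next, going from the gas phase to the SMD (solvation model based on density) continuum model of acetonitrile at B3LYP-D3(BJ)/def2-SVP, in electronic energy, moves the barrier, counted from the reactant at its lowest located minimum, by 0.9 kcal/mol, which counts as about the same. Then, going from the gas phase to a conductor-like polarizable continuum model of toluene at B3LYP-D3(BJ)/def2-SVP, in electronic energy, moves the barrier, counted from the reactant at its lowest located minimum, by 0.5 kcal/mol, which counts as about the same. Finally, going from the gas phase to the SMD (solvation model based on density) continuum model of toluene at B3LYP-D3(BJ)/def2-SVP, in electronic energy, moves the barrier, counted from the reactant at its lowest located minimum, by 0.5 kcal/mol, which counts as about the same.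

That leaves the far side of the saddle point, where the benzene ring and carbon dioxide stand apart. The path shows a reaction energy of -50.4 kcal/mol in electronic energy between the minima at the two ends of the path at B3LYP-D3(BJ)/def2-SVP in the gas phase. It also shows a reaction energy of -46.2 kcal/mol in electronic energy between the minima at the two ends of the path at ωB97M-V/def2-TZVP//B3LYP-D3(BJ)/def2-SVP in the gas phase.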